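`CO[C:6]1=[CH:11][C@H:8]2[C:3](=O)[O:5][C@@H:4]1[C:10](C)=[C:9]2C(F)(F)F>>CO[c:6]1[cH:11][cH:8][c:9](C(F)(F)F)[c:10](C)[cH:4]1.O=[C:3]=[O:5]`

`CO[C:6]1=[CH:11][C@@H:8]2[C:3](=O)[O:5][C@H:4]1[C:10](C)=[C:9]2OC>>CO[c:6]1[cH:11][cH:8][c:9](OC)[c:10](C)[cH:4]1.O=[C:3]=[O:5]`

The two reactions drawn here belong to one class: read from left to right, each is a retro-Diels-Alder loss of carbon dioxide from the bicyclic adduct of a 2-pyrone and an alkyne.

Both the trifluoromethyl member and the methoxy member start from the same kind of cage, a bicyclic ring system with eight ring atoms. Two bridgehead carbons, C8 and C4, each carry one hydrogen, and three bridges of two atoms each run between them. One bridge is the ring ester unit: C3, which bears the carbonyl oxygen, joined to O5. The second bridge is the double bond between C11 and C6, with a methoxy group on C6. The third is the double bond between C10 and C9, with a methyl group on C10.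

The same reaction is drawn for both members. C8-C3 breaks and C4-O5 breaks, and no bond forms between atoms that were unbonded in the reactant. O5-C3 rises to a double bond as carbon dioxide leaves. The six carbons C4, C6, C11, C8, C9 and C10 remain as a benzene ring.

One group differs. The trifluoromethyl member has a trifluoromethyl group on C9, and the methoxy member has a second methoxy group there. C9 is at neither end of a breaking bond; it is bonded directly to C8, so the group stands next to a reacting atom. Besides carbon dioxide, the products are the substituted benzenes `CO[c:6]1[cH:11][cH:8][c:9](C(F)(F)F)[c:10](C)[cH:4]1` and `CO[c:6]1[cH:11][cH:8][c:9](OC)[c:10](C)[cH:4]1`, which keep their groups on C6, C9 and C10.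

The level and the medium stay the same throughout: B3LYP-D3(BJ)/def2-SVP, in the gas phase; the zero of both barriers is the reactant at its lowest located minimum; a gap is called only where it is larger than 1.0 kcal/mol; both kinds of energy rest on the geometries computed at B3LYP-D3(BJ)/def2-SVP, and the harmonic frequencies are computed there too; a free energy here means 298.15 K and an ideal gas at 1 atm for every molecule.

The trifluoromethyl member's barrier stands at 19.1 kcal/mol and the methoxy member's at 12.6 kcal/mol in electronic energy; between the two lies a gap of 6.5 kcal/mol, the methoxy member being the lower.

In free energy the barrier is 16.8 kcal/mol for the trifluoromethyl member and 10.9 kcal/mol for the methoxy member; the gap is 5.9 kcal/mol, and the lower barrier is the methoxy member's.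

With the change of the kind of energy the trifluoromethyl member's barrier moves by -2.3 kcal/mol and the methoxy member's by -1.7 kcal/mol; the methoxy member's barrier less the trifluoromethyl member's makes a gap of -6.5 kcal/mol before the change and of -5.9 kcal/mol after, a move of 0.6 kcal/mol.

Over 329 counted pairs, made of 247 reactions of this class, a gap moves by 0.2 kcal/mol in the median where a barrier moves by 1.9 kcal/mol (sizes alone), and by 0.4 kcal/mol or less in eight pairs of ten; 129 of the pairs have a gap that is called in electronic energy: in free energy the order is kept in 103 of these, turned round in none and too close to call in 26; this pair is among those counted.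

With a further pair of the class in view, what the gap is in electronic energy serves as the estimate in free energy, and eight of ten stay within 0.4 kcal/mol of that; against a gap's 0.2 kcal/mol, a barrier's own median move is 1.9 kcal/mol: twice as much or more; none of these numbers says how accurate the harmonic treatment is.

With 0.6 kcal/mol, the move of this pair's gap lies beyond the allowance of 0.4 kcal/mol; the pair's order holds: the methoxy member has the lower barrier in electronic energy and in free energy.

How often such an estimate holds was counted on some computed cases of the class; for further cases it may hold less often.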